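A: Start with the reactant, `CC(C)C[C:8]1=[CH:1][CH2:5]O[CH2:6]1`. It is a five-membered ring of four carbons and one oxygen. C8 carries the isobutyl side chain and is double-bonded to C1, and C1 bears one hydrogen.

B: And the two carbons on either side of the oxygen?

A: Those are C5 and C6, both methylene carbons. C5 is joined to C1, and C6 is joined to C8, so the side chain stands on the neighbour of C6.

B: What does the reaction do with them?

A: As drawn, it is `CC(C)C[C:8]1=[CH:1][CH2:5]O[CH2:6]1>>CC(C)C[c:8]1[cH:1][cH:5]o[cH:6]1.[H][H]`. Each methylene carbon gives up one hydrogen, and those two hydrogens leave as one molecule.

B: Which two?

A: H5 from C5 and H6 from C6. The link between them as drawn runs through C5, the oxygen and C6.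

B: What happens to the ring?

A: It stays a five-membered ring. The reactant has one double bond, at the carbon that bears the side chain; the product as drawn has two, one on each side of the oxygen. Both carbon-oxygen bonds stay single as drawn.

B: And the parts that are left alone?

A: The side chain on C8 and the hydrogen on C1 are untouched in the product. All the change lies in the ring and in the two hydrogens that depart. The reaction is written as a single step, with one saddle point between the reactant and the two products.

B: How high does that saddle point lie?

A: Energies are electronic, at B3LYP-D3(BJ)/def2-SVP; the barrier is counted from the minimum at the reactant end of the path; each number in a solvent rests on single points at the gas-phase geometries and is set against the gas phase; 0.5 kcal/mol or less counts as about the same. The calculation finds a barrier of 50.9 kcal/mol in the gas phase.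

B: The conductor-like model raises the barrier by 0.2 kcal/mol in acetonitrile and raises it by 0.1 kcal/mol in toluene: both count as about the same as in the gas phase.

A: SMD raises the barrier by 0.2 kcal/mol in acetonitrile and raises it by 0.3 kcal/mol in toluene: both count as about the same as in the gas phase.

B: Which of the two continuum models is used, the conductor-like one or SMD, moves the barrier by no more than 0.5 kcal/mol for either solvent.

A: The charges are IAO charges. The named atoms are the ring carbons C1, C5, C6 and C8 and the hydrogens H6 and H5: H5-C5 and C6-H6 break, H5-H6 forms, C5-C1 and C8-C6 gain double-bond character, and C1-C8 drops to a single bond.

B: At the transition state the named atoms bear 0.26 e less charge, signs aside, than at the reactant end of the path. In every 100 steps computed alike whose named atoms bear over 0.10 e less charge, signs aside, at the transition state, acetonitrile in the conductor-like model lowers the barrier in 31, raises it in 33 and leaves it about the same in 36: this step belongs to the 36 with about the same barrier; in SMD acetonitrile leaves this step's barrier about the same.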